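Which bonds have to be made and which broken in `Fc1cc(F)cc([C:6]2=[CH:7][C:5](=[O:10])[C:8](=[O:9])[O:2]2)c1>>Fc1cc(F)cc([C:6]([CH:7]=[C:5]=[O:10])=[O:2])c1.[C-:8]#[O+:9]`?

As drawn, from left to right, this step is a loss of carbon monoxide from a furan-2,3-dione to an alpha-oxoketene.

Two bonds have to break, O2-C8 and C8-C5, and the drawing marks no new bond between atoms that were apart. Look at the reactant. Its five-membered ring runs O2, C6, C7, C5, C8 and back to O2. C6 is double-bonded to C7, and outside the ring it bears a phenyl group with fluorine on both meta positions. C7 bears one hydrogen. C5 is a ketone carbon, double-bonded to O10. C8 is double-bonded to O9 and stands between C5 and O2, so the two breaking bonds are the two ring bonds at C8. Cutting them sets C8 and O9 apart as a separate molecule, where C8-O9 is drawn as a triple bond, with a formal negative charge on C8 and a formal positive charge on O9. In the open chain that remains, O2 has one partner, C6, and O2-C6 rises to a double bond. C6 is now a ketone carbon bearing the phenyl group. C7-C6 drops to a single bond. C5-C7 rises to a double bond, and C5 stands between C7 and O10 with a double bond to each.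

The level is B3LYP-D3(BJ)/def2-SVP throughout, and the kind of energy is electronic; nothing was optimised in a solvent model: the gas-phase geometries are kept, and the energy in such a model is computed on them as they are; every barrier is taken from the reactant at its lowest located minimum. This step's barrier stands at 27.6 kcal/mol in the gas phase and at 29.4 kcal/mol in a conductor-like polarizable continuum model of toluene; the shift with the change of medium is +1.8 kcal/mol. Taking the 368 counted steps of the class together, eight of ten shifts lie from +0.9 kcal/mol to +2.0 kcal/mol, around a median of +1.7 kcal/mol; this step, itself counted, lies within that span. Where a further step of this class comes in, the barrier in the gas phase plus 1.7 kcal/mol serves as the estimate of the one in the conductor-like model of toluene; the margin that goes with the estimate is 0.8 kcal/mol, the farthest that the span runs from its median; the margin speaks of the shift alone and leaves open whether the continuum model is right. Taking this step as the case, 27.6 kcal/mol plus 1.7 kcal/mol is 29.3 kcal/mol; the calculation in the conductor-like model of toluene gives 29.4 kcal/mol, a distance of 0.1 kcal/mol, inside the margin; the barrier in the gas phase, left as it is, lies 1.8 kcal/mol from the value computed in the conductor-like model of toluene.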